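`N#CC/[C:8]([CH3:4])=[CH:5]/[CH:9]=[O:2]`

C8 of the reactant `[CH3:4]/[C:8](=[CH:5]\[CH:9]=[O:2])CC#N` carries two groups beyond its double bond to C5: the methyl carbon C4, which holds H4 among its three hydrogens, and a cyanomethyl group, whose methylene carbon stands between C8 and the cyano group. C5 bears one hydrogen and is bonded to C9, the aldehyde carbon, which bears one hydrogen and the oxygen O2. The step as drawn is `N#CC/[C:8]([CH3:4])=[CH:5]/[CH:9]=[O:2]>>N#CC[C:8](=[CH2:4])/[CH:5]=[CH:9]\[OH:2]`. As drawn, from left to right, this step is a [1,5] sigmatropic shift of hydrogen from a methyl group, cis to the carbonyl group, to the oxygen of an enone or enal, giving a dienol. The H4-C4 bond breaks and the H4-O2 bond forms. Between those two ends, C4-C8 rises to a double bond, C8-C5 drops to a single bond, C5-C9 rises to a double bond and C9-O2 drops to a single bond. In the product `[CH2:4]=[C:8](/[CH:5]=[CH:9]\[OH:2])CC#N`, a dienol, C4 is a methylene end with two hydrogens and O2 is a hydroxyl oxygen on C9, holding the former H4. Harmonic frequencies, geometries and energies all come from B3LYP-D3(BJ)/def2-SVP; an ideal gas, 1 atm, 298.15 K; both barriers are heights above the reactant at its lowest located minimum; throughout this class one molecule passes through the saddle point. A free energy of activation holds more than the electronic barrier: the changes in zero-point energy and thermal enthalpy, and the entropy change times minus the temperature. This step's barrier is 27.5 kcal/mol in electronic energy and 26.0 kcal/mol in free energy: a correction of -1.5 kcal/mol. 225 steps of the class are counted: their median correction is -1.6 kcal/mol, and four of five run from -2.0 kcal/mol to -1.2 kcal/mol; this step's correction lies inside that range. Take 1.6 kcal/mol off a further step's electronic barrier to estimate its barrier in free energy; of the class's counted steps at least four in five lay within the margin, 0.4 kcal/mol. Here: 27.5 kcal/mol less 1.6 kcal/mol leaves 25.9 kcal/mol, against 26.0 kcal/mol computed: 0.1 kcal/mol apart, inside the margin.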